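On the drawing `C=C[C:3]#[N+:7][O-:5].c1coc([C:1]#[N:8])n1>>C=C[c:3]1[n:7][o:5][c:1](-c2ncco2)[n:8]1` the bonds to make are C3-N8 and O5-C1. As drawn, from left to right, this step is a 1,3-dipolar cycloaddition of a nitrile oxide to a nitrile. The left side holds two molecules. One is the nitrile oxide: a vinyl group on C3, C3 triple-bonded to N7, and N7 singly bonded to O5, with a formal positive charge on N7 and a formal negative charge on O5. The other is the nitrile: a cyano group, C1 triple-bonded to N8, on an oxazole ring. C1 is attached to the ring carbon that stands between the ring oxygen and the ring nitrogen. The right side holds one molecule, in which a new oxadiazole ring of five atoms carries the vinyl group on C3 and the oxazole ring on C1. In that new ring, N8 stands between the two carbons C3 and C1, and O5 stands between N7 and C1. No bond vanishes outright on the product side: C3-N7 drops to a double bond, and N8-C1 drops to a double bond as well. The formal charges on N7 and O5 are gone in the product. Electronic energies in the gas phase are used throughout; by reaction energy is meant the difference between the separate, relaxed molecules of the two sides; both levels are run on one set of geometries, from B3LYP-D3(BJ)/def2-SVP. This step's reaction energy reads -57.2 kcal/mol at B3LYP-D3(BJ)/def2-SVP and -52.0 kcal/mol at B3LYP-D3(BJ)/def2-TZVP, a shift of +5.2 kcal/mol. Over 66 counted steps of this class, the shift has a median of +5.7 kcal/mol, eight of ten from +4.7 kcal/mol to +6.2 kcal/mol; among those counted, this step lies inside that span. For a further step of this class, the class's rule gives its reaction energy at B3LYP-D3(BJ)/def2-TZVP as the one at B3LYP-D3(BJ)/def2-SVP plus 5.7 kcal/mol, allowing 1.0 kcal/mol, that span's farthest reach from its median; what the margin covers is the shift's spread among the counted steps, not the error of either level. Applied to this step, the rule turns -57.2 kcal/mol into -51.5 kcal/mol (plus 5.7 kcal/mol); the calculation at B3LYP-D3(BJ)/def2-TZVP has -52.0 kcal/mol, 0.5 kcal/mol away, inside the margin.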